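A: In `C1CC1[C:5](/[CH:7]=[CH:3]\[CH:2]=[CH2:1])=[CH:8]/[CH:11]=[CH2:10]>>C1CC1[C:5]1=[CH:7]/[CH:3]=[CH:2]\[CH2:1][CH2:10]/[CH:11]=[CH:8]\1` the bond to make is C1-C10, and no bond has to break outright.

B: And the double bonds along the chain?

A: At the chain ends, C1-C2 drops to a single bond and C11-C10 drops to a single bond. Inside the chain, C3-C7 drops to a single bond, C5-C8 drops to a single bond, C2-C3 rises to a double bond, C7-C5 rises to a double bond and C8-C11 rises to a double bond. The cyclopropyl group sits on C5. The product is an eight-membered ring with that group attached.

B: Then what is open? How high is the saddle point? How far does that height move from one kind of energy to the next? And from where is it counted?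

A: The step drawn here, read from left to right, is an 8 pi electrocyclic ring closure of an octatetraene. The barrier is counted from the lowest conformer of the tetraene; the reactant end of the computed path is a coiled form of the chain that lies above that conformer, so a height counted from that end is smaller and is not the barrier of the reaction.

B: Give me a height for the step.

A: Let me fix the terms: here the level is ωB97M-V/def2-TZVP//B3LYP-D3(BJ)/def2-SVP in the gas phase, energies are told in electronic energy and a barrier is measured from the reactant at its lowest located minimum, save where something else is named. For this step the calculation finds an 18.1 kcal/mol barrier above the reactant at its lowest located minimum, in electronic energy at ωB97M-V/def2-TZVP//B3LYP-D3(BJ)/def2-SVP in the gas phase.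

B: Now bring in zero-point energy.

A: The step then has an 18.8 kcal/mol barrier above the reactant at its lowest located minimum, in electronic energy with zero-point energy at ωB97M-V/def2-TZVP//B3LYP-D3(BJ)/def2-SVP in the gas phase.

B: Enthalpy?

A: Here the saddle point stands at a 17.9 kcal/mol barrier above the reactant at its lowest located minimum, in enthalpy at ωB97M-V/def2-TZVP//B3LYP-D3(BJ)/def2-SVP in the gas phase.

B: And free energy?

A: For the step we have a 20.3 kcal/mol barrier above the reactant at its lowest located minimum, in free energy (harmonic, 1 atm) at ωB97M-V/def2-TZVP//B3LYP-D3(BJ)/def2-SVP in the gas phase.

B: What happens to the soft vibrations?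

A: The treatment after Grimme gives each vibration an entropy between that of a harmonic oscillator and that of a free rotor, closer to the rotor the softer the vibration, and it keeps zero-point energy and enthalpy harmonic. With it the step has a 20.0 kcal/mol barrier above the reactant at its lowest located minimum, in free energy (low modes after Grimme, 1 atm) at ωB97M-V/def2-TZVP//B3LYP-D3(BJ)/def2-SVP in the gas phase.

B: And the standard state?

A: On the harmonic side the step has a 20.3 kcal/mol barrier above the reactant at its lowest located minimum, in free energy (harmonic, 1 M) at ωB97M-V/def2-TZVP//B3LYP-D3(BJ)/def2-SVP in the gas phase. On the Grimme side it has a 20.0 kcal/mol barrier above the reactant at its lowest located minimum, in free energy (low modes after Grimme, 1 M) at ωB97M-V/def2-TZVP//B3LYP-D3(BJ)/def2-SVP in the gas phase.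

B: Those heights all share the zero you named at the start. What about the other end of the count, the minimum where the path begins?

A: That minimum is a starting point of its own, and the saddle point stands at an 8.3 kcal/mol barrier above the minimum at the reactant end of the path, in electronic energy at ωB97M-V/def2-TZVP//B3LYP-D3(BJ)/def2-SVP in the gas phase.

B: Where does the step lead?

A: The step has a -24.7 kcal/mol reaction energy between the minima at the two ends of the path, in electronic energy at ωB97M-V/def2-TZVP//B3LYP-D3(BJ)/def2-SVP in the gas phase. It shows a -22.7 kcal/mol reaction energy between the minima at the two ends of the path, in electronic energy at B3LYP-D3(BJ)/def2-SVP in the gas phase.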